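How high is the barrier of the step `CC[N+:3](=[CH2:4])[O-:2].C[C:8](C)=[CH:7]C(F)F>>CC[N:3]1[CH2:4][C@@H:7](C(F)F)[C:8](C)(C)[O:2]1` at each level of theory on the optimised structures, and how far does each number stand from that of the level at which those structures were found?

Two new bonds have to be made: C4-C7 forms and O2-C8 forms. Nothing has to be broken outright, but C4-N3 drops to a single bond and C7-C8 drops to a single bond. As drawn, from left to right, this step is a 1,3-dipolar cycloaddition of a nitrone to an alkene.

In the first reactant, the methylene carbon C4 is bonded to N3, which also carries the ethyl group and O2. N3 bears the formal positive charge and O2 the formal negative charge. In the second reactant, C7 carries a hydrogen and the difluoromethyl group, and C8 carries two methyl groups. In the product, N3, C4, C7, C8 and O2 make up a ring of five atoms, and neither N3 nor O2 bears a formal charge.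

The saddle point between these structures is exo, and its reacting atoms form a ring of five atoms. It and the minima on both sides were optimised at B3LYP-D3(BJ)/def2-SVP in the gas phase, and every other level is a single point on those geometries. Two questions are open. How high is this saddle point at each level? And how far does each of the other levels stand from the level of the geometries?

Unless the sentence names something else, read every energy as electronic energy at B3LYP-D3(BJ)/def2-SVP in the gas phase and every barrier as measured from the separated molecules. For the passage through this saddle point, the starting number is a 5.5 kcal/mol barrier at B3LYP-D3(BJ)/def2-SVP in the gas phase, in electronic energy, above the separated molecules. The first single point gives a 14.5 kcal/mol barrier at B3LYP/6-31G(d)//B3LYP-D3(BJ)/def2-SVP in the gas phase, in electronic energy, above the separated molecules. The second yields a 7.8 kcal/mol barrier at ωB97X-D/def2-SVP//B3LYP-D3(BJ)/def2-SVP in the gas phase, in electronic energy, above the separated molecules. The third comes to an 11.1 kcal/mol barrier at ωB97M-V/def2-TZVP//B3LYP-D3(BJ)/def2-SVP in the gas phase, in electronic energy, above the separated molecules.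

Now the reaction energies, from the two reactants to `CCN1C[C@@H](C(F)F)C(C)(C)O1`, level by level in the same order. The starting number here is a reaction energy of -33.9 kcal/mol at B3LYP-D3(BJ)/def2-SVP in the gas phase, in electronic energy, between the separate, relaxed molecules of the two sides. The first single point gives a reaction energy of -27.0 kcal/mol at B3LYP/6-31G(d)//B3LYP-D3(BJ)/def2-SVP in the gas phase, in electronic energy, between the separate, relaxed molecules of the two sides. Then comes a reaction energy of -41.0 kcal/mol at ωB97X-D/def2-SVP//B3LYP-D3(BJ)/def2-SVP in the gas phase, in electronic energy, between the separate, relaxed molecules of the two sides. The third single point yields a reaction energy of -36.8 kcal/mol at ωB97M-V/def2-TZVP//B3LYP-D3(BJ)/def2-SVP in the gas phase, in electronic energy, between the separate, relaxed molecules of the two sides.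

What remains is the distance of each barrier from the level of the geometries, again in that order. With B3LYP-D3(BJ)/def2-SVP as the reference, B3LYP/6-31G(d)//B3LYP-D3(BJ)/def2-SVP gives a barrier, counted from the separated molecules, that is 9.0 kcal/mol higher, in electronic energy in the gas phase. Next, with B3LYP-D3(BJ)/def2-SVP as the reference, ωB97X-D/def2-SVP//B3LYP-D3(BJ)/def2-SVP gives a barrier, counted from the separated molecules, that is 2.3 kcal/mol higher, in electronic energy in the gas phase. Finally, with B3LYP-D3(BJ)/def2-SVP as the reference, ωB97M-V/def2-TZVP//B3LYP-D3(BJ)/def2-SVP gives a barrier, counted from the separated molecules, that is 5.6 kcal/mol higher, in electronic energy in the gas phase.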